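`CC(C)(C)C1([S@@H+:1][SiH2-:7])CC1>>CC(C)(C)C1([S:1][SiH3:7])CC1`

`CC1([S@H+:1][SiH2-:7])CC1>>CC1([S:1][SiH3:7])CC1`

As drawn, from left to right, either reaction is a shift of a hydrogen from sulfur to silicon in the Lewis adduct of a silylene with a single thiol molecule, the second half of the insertion into the S-H bond, computed in the gas phase.

The tert-butyl member and the methyl member share the same reacting core. Each reactant contains a three-membered carbon ring. One carbon of that ring carries the sulfur atom S1, which bears the hydrogen H1 and is joined by a single bond to the silicon atom Si7, and Si7 carries two further hydrogens. As drawn, S1 has a formal positive charge and Si7 a formal negative charge. In both reactions, the Si7-H1 bond forms and the S1-H1 bond breaks. The one group that differs is the substituent on the ring carbon attached to S1: a tert-butyl group in the tert-butyl member, a methyl group in the methyl member. It stands next to a reacting atom, on a carbon whose own bonds stay as drawn. Each product is an uncharged sulfide, with S1 bonded to the ring carbon and to Si7, which now has three hydrogens.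

The numbers compared are barriers at B3LYP-D3(BJ)/def2-SVP in the gas phase; either member's barrier starts from the reactant at its lowest located minimum; which barrier is the lower is said only for gaps over 1.0 kcal/mol; both kinds of energy rest on the geometries computed at B3LYP-D3(BJ)/def2-SVP, and the harmonic frequencies are computed there too; to get the zero-point-corrected energy, the harmonic vibrations' zero-point energy is added to the electronic energy.

The tert-butyl member's barrier stands at 17.5 kcal/mol and the methyl member's at 15.9 kcal/mol in electronic energy; the gap is 1.6 kcal/mol, and the lower barrier is the methyl member's.

For the tert-butyl member the barrier in the zero-point-corrected energy is 15.2 kcal/mol, for the methyl member it is 13.6 kcal/mol: the two lie 1.6 kcal/mol apart, and the methyl member has the lower barrier.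

The change from electronic energy to the zero-point-corrected energy moves the tert-butyl member's barrier by -2.3 kcal/mol and the methyl member's by -2.3 kcal/mol; the gap, the methyl member's barrier less the tert-butyl member's, stays at -1.6 kcal/mol: unchanged to the tenth.

With 123 pairs of 117 reactions of this class counted, the same change of the kind of energy moves a barrier by 2.3 kcal/mol in the median and a pair's gap by 0.1 kcal/mol, sizes without sign; eight of ten gaps move by 0.2 kcal/mol or less; of the 50 pairs with a called gap in electronic energy the order is the same in the zero-point-corrected energy for 49, the other way round for none and too close to call for 1; this pair is among those counted.

As for a further pair of this class, carry the gap over from electronic energy to the zero-point-corrected energy unchanged and allow 0.2 kcal/mol, which covers eight cases of ten; a single barrier is another matter: its median move, 2.3 kcal/mol, is at least twice the gap's, 0.1 kcal/mol; the 0.2 kcal/mol comes from the spread of the gaps' moves and says nothing of the error of the harmonic treatment.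

The gap of this pair moves by 0.0 kcal/mol, which lies within the 0.2 kcal/mol that covers eight cases of ten; the methyl member has the lower barrier in electronic energy and in the zero-point-corrected energy alike: the order holds.

How often such an estimate holds was counted on some computed cases of the class; for further cases it may hold less often.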